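Bonds to track in `F/[CH:2]=[CH:1]/[CH:7]=[CH2:3].CN(C)C(=O)C[CH:4]=[O:6]>>CN(C)C(=O)C[C@@H:4]1[C@H:2](F)[CH:1]=[CH:7][CH2:3][O:6]1`: C2-C4 and C3-O6 are the two that form. C2 is the diene carbon carrying the fluorine, C3 is the methylene end of the diene, C4 is the aldehyde carbon and O6 is its oxygen. Going from the drawn reactants to the drawn product, C4-O6 drops to a single bond, C2-C1 drops to a single bond, C7-C3 drops to a single bond, and C1-C7 rises to a double bond. The product has a ring of six atoms: O6, C3, C7, C1, C2, C4 and back to O6. The fluorine sits on C2, and C4 carries the methylene that leads to the dimethylamide group.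

The step drawn here, read from left to right, is a hetero-Diels-Alder reaction of a diene with a heterodienophile.

At the saddle point the reacting atoms form a ring of six atoms, and the shape is endo. The saddle point and the minima on both sides were optimised at B3LYP-D3(BJ)/def2-SVP. Every other level in these notes is a single point on those geometries.

Open questions: how high is the barrier at the geometry's own level, what is the reaction energy there, and how far does each number differ at the other levels?

Convention for these notes: unless something else is named, an energy here is an electronic energy at B3LYP-D3(BJ)/def2-SVP in the gas phase and a barrier is counted from the separated molecules. The calculation gives the step a 17.1 kcal/mol barrier at B3LYP-D3(BJ)/def2-SVP in the gas phase, in electronic energy, above the separated molecules. The reaction from end to end comes to a reaction energy of -28.1 kcal/mol at B3LYP-D3(BJ)/def2-SVP in the gas phase, in electronic energy, between the separate, relaxed molecules of the two sides.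

Now the single points, starting with PBE0-D3(BJ)/def2-SVP, which keeps the basis set of the geometries. For the saddle point, this single point has a 15.5 kcal/mol barrier at PBE0-D3(BJ)/def2-SVP//B3LYP-D3(BJ)/def2-SVP in the gas phase, in electronic energy, above the separated molecules. The two ends of the step are separated by a reaction energy of -36.1 kcal/mol at PBE0-D3(BJ)/def2-SVP//B3LYP-D3(BJ)/def2-SVP in the gas phase, in electronic energy, between the separate, relaxed molecules of the two sides. Which way does the barrier shift here? From B3LYP-D3(BJ)/def2-SVP to PBE0-D3(BJ)/def2-SVP//B3LYP-D3(BJ)/def2-SVP the barrier, counted from the separated molecules, falls by 1.6 kcal/mol; both barriers are in electronic energy in the gas phase.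

Next a pair of levels that share a functional and differ in basis set. In the first of them the step has a 22.7 kcal/mol barrier at M06-2X/6-311+G(d,p)//B3LYP-D3(BJ)/def2-SVP in the gas phase, in electronic energy, above the separated molecules. Its end-to-end figure is a reaction energy of -31.3 kcal/mol at M06-2X/6-311+G(d,p)//B3LYP-D3(BJ)/def2-SVP in the gas phase, in electronic energy, between the separate, relaxed molecules of the two sides. Against the geometry's own level, from B3LYP-D3(BJ)/def2-SVP to M06-2X/6-311+G(d,p)//B3LYP-D3(BJ)/def2-SVP the barrier, counted from the separated molecules, rises by 5.6 kcal/mol; both barriers are in electronic energy in the gas phase.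

Same functional, other basis set: here the step has a 24.2 kcal/mol barrier at M06-2X/def2-TZVP//B3LYP-D3(BJ)/def2-SVP in the gas phase, in electronic energy, above the separated molecules. The end-to-end figure is a reaction energy of -30.1 kcal/mol at M06-2X/def2-TZVP//B3LYP-D3(BJ)/def2-SVP in the gas phase, in electronic energy, between the separate, relaxed molecules of the two sides. For the shift, from B3LYP-D3(BJ)/def2-SVP to M06-2X/def2-TZVP//B3LYP-D3(BJ)/def2-SVP the barrier, counted from the separated molecules, rises by 7.1 kcal/mol; both barriers are in electronic energy in the gas phase.

Two levels remain, each with its own functional. ωB97X-D/6-311+G(d,p) uses the basis set of M06-2X/6-311+G(d,p). The step there has a 24.0 kcal/mol barrier at ωB97X-D/6-311+G(d,p)//B3LYP-D3(BJ)/def2-SVP in the gas phase, in electronic energy, above the separated molecules. Its end-to-end figure is a reaction energy of -29.0 kcal/mol at ωB97X-D/6-311+G(d,p)//B3LYP-D3(BJ)/def2-SVP in the gas phase, in electronic energy, between the separate, relaxed molecules of the two sides. As for the shift, from B3LYP-D3(BJ)/def2-SVP to ωB97X-D/6-311+G(d,p)//B3LYP-D3(BJ)/def2-SVP the barrier, counted from the separated molecules, rises by 6.9 kcal/mol; both barriers are in electronic energy in the gas phase.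

ωB97M-V/def2-TZVP uses the basis set of M06-2X/def2-TZVP. The saddle point there carries a 23.8 kcal/mol barrier at ωB97M-V/def2-TZVP//B3LYP-D3(BJ)/def2-SVP in the gas phase, in electronic energy, above the separated molecules. The end-to-end figure comes to a reaction energy of -30.2 kcal/mol at ωB97M-V/def2-TZVP//B3LYP-D3(BJ)/def2-SVP in the gas phase, in electronic energy, between the separate, relaxed molecules of the two sides. Last shift: from B3LYP-D3(BJ)/def2-SVP to ωB97M-V/def2-TZVP//B3LYP-D3(BJ)/def2-SVP the barrier, counted from the separated molecules, rises by 6.7 kcal/mol; both barriers are in electronic energy in the gas phase.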